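`C[C:10]1=[CH:3][CH2:6][S:8](=O)(=O)[CH2:5][CH:7]=[C:2]1c1ncco1>>C/[C:10]([CH:3]=[CH2:6])=[C:2](\c1ncco1)[CH:7]=[CH2:5].O=[S:8]=O`

`C[C:10]1=[CH:3][CH2:6][S:8](=O)(=O)[CH2:5][CH:7]=[C:2]1C#N>>C/[C:10]([CH:3]=[CH2:6])=[C:2](\C#N)[CH:7]=[CH2:5].O=[S:8]=O`

The two reactions shown share their class: either one, taken from left to right as drawn, is a cheletropic loss of sulfur dioxide from a 2,7-dihydrothiepine 1,1-dioxide to a hexa-1,3,5-triene whose middle double bond is cis along the chain.

One group is swapped between these two substrates: the oxazol-2-yl member carries an oxazol-2-yl ring on C2, joined through the ring carbon that lies between nitrogen and oxygen, and the cyano member carries a cyano group on C2, joined through its carbon. The left-hand side of each reaction is one molecule, a seven-membered ring of one sulfur and six carbons, with two oxygens on the sulfur. The right-hand side is two molecules: sulfur dioxide and an open-chain triene whose backbone runs C6, C3, C10, C2, C7, C5. The same bonds change in both members. C6-S8 and C5-S8 break, which opens the ring and frees S8 with its two oxygens as sulfur dioxide. C6-C3, C10-C2 and C7-C5 each rises to a double bond, so the right-hand side has double bonds at both chain ends and one in the middle. C3-C10 and C2-C7 each drops to a single bond. The swapped group stands directly on an atom whose bonds change: C2 is an end of both C10-C2 and C2-C7. On the left-hand side, S8 lies three bonds from C2 by way of C7 and C5. On the right-hand side, the group sits on the middle double bond of the triene.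

At neither level is a structure relaxed again: reactants and products stand as optimised at B3LYP-D3(BJ)/def2-SVP; a difference of 1.0 kcal/mol or less is too close to call; above that, the lower reaction energy is the more negative or less positive one; both reaction energies are defined alike: the difference between the separate, relaxed molecules of the two sides, with the left-hand side subtracted; the four reaction energies are electronic energies, computed for the gas phase. The oxazol-2-yl member has a reaction energy of 26.2 kcal/mol at M06-2X/def2-TZVP, the cyano member one of 18.0 kcal/mol; the cyano member's reaction energy is the lower of the two, by 8.2 kcal/mol. For the reaction energy at ωB97M-V/def2-TZVP the calculation returns 26.4 kcal/mol for the oxazol-2-yl member and 18.4 kcal/mol for the cyano member, so that the cyano member lies 8.0 kcal/mol lower. On paper, the cyano member's reaction forwards and the oxazol-2-yl member's backwards add up to an exchange, whose energy is the cyano member's reaction energy less the oxazol-2-yl member's. Between M06-2X/def2-TZVP and ωB97M-V/def2-TZVP the shifts in reaction energy are +0.2 kcal/mol for the oxazol-2-yl member, +0.4 kcal/mol for the cyano member: the difference goes from -8.2 kcal/mol to -8.0 kcal/mol, a change of 0.2 kcal/mol. In this class, where 128 pairs of 92 reactions are counted, a reaction energy shifts by 0.1 kcal/mol in the median, a difference by 0.2 kcal/mol (sizes only); eight in ten differences change by 0.4 kcal/mol at most; a lower member is named at M06-2X/def2-TZVP in 71 pairs; at ωB97M-V/def2-TZVP that member stays lower in 67, gives way in none, and the call is too close in 4; this pair is part of that count. Looking ahead to the next pair of this class, the difference at M06-2X/def2-TZVP serves as the estimate at ωB97M-V/def2-TZVP, to within 0.4 kcal/mol eight times out of ten; in 67 of the 71 ranked pairs the lower member stays the same; in this class one reaction energy alone shifts no more than a difference changes: 0.1 kcal/mol against 0.2 kcal/mol in the median; the counts compare one setting with the other and give no verdict on either level. For this pair the rule is off by 0.2 kcal/mol, a miss within the 0.4 kcal/mol that covers eight pairs in ten; and the cyano member keeps the lower reaction energy from M06-2X/def2-TZVP to ωB97M-V/def2-TZVP.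

How often such an estimate holds was counted on some computed cases of the class; for further cases it may hold less often.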